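`N#C[C:1]1=[C:7](C#N)[C@@:9]2(c3ccoc3)[CH:6]=[CH:4][C@@H:11]1[CH2:8][CH2:5]2`

I start with the structures. C1 and C7 each carry a cyano group, and a drawn double bond joins them. C9 sits next to C7 and carries the furan ring. C11 sits next to C1 and carries a hydrogen. C4 and C6 share a second drawn double bond, with C6 on C9 and C4 on C11. C5 and C8 are methylene ends, C5 on C9 and C8 on C11.

The step as drawn is `N#C[C:1]1=[C:7](C#N)[C@@:9]2(c3ccoc3)[CH:6]=[CH:4][C@@H:11]1[CH2:8][CH2:5]2>>N#C[c:1]1[c:7](C#N)[c:9](-c2ccoc2)[cH:6][cH:4][cH:11]1.[CH2:8]=[CH2:5]`.

As drawn, from left to right, this step is a retro-Diels-Alder loss of an alkene from a bicyclooctadiene to an arene.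

I read the changes off the drawing. Two bonds break: C9-C5 and C11-C8. C8-C5 rises to a double bond, and `C=C` leaves. The carbons C1, C7, C9, C6, C4 and C11 stay behind as the six-membered ring of `N#Cc1cccc(-c2ccoc2)c1C#N`, with both cyano groups and the furan ring still on it.

The saddle point and the minima on both sides were optimised at B3LYP-D3(BJ)/def2-SVP, in the gas phase. Every other level is a single point on those geometries. How high is the barrier at each level? How far does each level differ from the geometry's own? What is the reaction energy at each?

I need one convention for the energies: barriers are counted from the reactant at its lowest located minimum; unless something else is named they are given in electronic energy, in the gas phase, at B3LYP-D3(BJ)/def2-SVP.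

I take the shifts now, one level at a time, and M06-2X/6-31G(d) comes first. Set against B3LYP-D3(BJ)/def2-SVP, M06-2X/6-31G(d)//B3LYP-D3(BJ)/def2-SVP raises the barrier, counted from the reactant at its lowest located minimum, by 5.5 kcal/mol, both in electronic energy in the gas phase.

Next I turn to a pair of levels that share a functional. Set against B3LYP-D3(BJ)/def2-SVP, PBE0-D3(BJ)/def2-SVP//B3LYP-D3(BJ)/def2-SVP raises the barrier, counted from the reactant at its lowest located minimum, by 6.1 kcal/mol, both in electronic energy in the gas phase. I keep that functional and change the basis set. Set against B3LYP-D3(BJ)/def2-SVP, PBE0-D3(BJ)/def2-TZVP//B3LYP-D3(BJ)/def2-SVP raises the barrier, counted from the reactant at its lowest located minimum, by 4.0 kcal/mol, both in electronic energy in the gas phase.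

The last pair also shares a functional. Set against B3LYP-D3(BJ)/def2-SVP, ωB97X-D/6-311+G(d,p)//B3LYP-D3(BJ)/def2-SVP raises the barrier, counted from the reactant at its lowest located minimum, by 7.9 kcal/mol, both in electronic energy in the gas phase. I change the basis set once again. Set against B3LYP-D3(BJ)/def2-SVP, ωB97X-D/def2-TZVP//B3LYP-D3(BJ)/def2-SVP raises the barrier, counted from the reactant at its lowest located minimum, by 7.3 kcal/mol, both in electronic energy in the gas phase.

Now I write down the barriers themselves, with the geometry's own level at the head. The barrier in electronic energy above the reactant at its lowest located minimum in the gas phase, always with the saddle point and the minima on both sides as optimised at B3LYP-D3(BJ)/def2-SVP, comes to 27.6 kcal/mol at B3LYP-D3(BJ)/def2-SVP, 33.0 kcal/mol at M06-2X/6-31G(d), 33.7 kcal/mol at PBE0-D3(BJ)/def2-SVP, 31.6 kcal/mol at PBE0-D3(BJ)/def2-TZVP, 35.5 kcal/mol at ωB97X-D/6-311+G(d,p) and 34.9 kcal/mol at ωB97X-D/def2-TZVP.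

The reaction energies come in their own turn, in the same order of levels. The calculation opens with a -1.2 kcal/mol reaction energy in electronic energy between the separate, relaxed molecules of the two sides at B3LYP-D3(BJ)/def2-SVP in the gas phase. Next comes a 4.1 kcal/mol reaction energy in electronic energy between the separate, relaxed molecules of the two sides at M06-2X/6-31G(d)//B3LYP-D3(BJ)/def2-SVP in the gas phase. The following pair starts with a 9.1 kcal/mol reaction energy in electronic energy between the separate, relaxed molecules of the two sides at PBE0-D3(BJ)/def2-SVP//B3LYP-D3(BJ)/def2-SVP in the gas phase. Its partner has a 4.5 kcal/mol reaction energy in electronic energy between the separate, relaxed molecules of the two sides at PBE0-D3(BJ)/def2-TZVP//B3LYP-D3(BJ)/def2-SVP in the gas phase. Then I note a 3.7 kcal/mol reaction energy in electronic energy between the separate, relaxed molecules of the two sides at ωB97X-D/6-311+G(d,p)//B3LYP-D3(BJ)/def2-SVP in the gas phase. The final entry is a 1.3 kcal/mol reaction energy in electronic energy between the separate, relaxed molecules of the two sides at ωB97X-D/def2-TZVP//B3LYP-D3(BJ)/def2-SVP in the gas phase.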